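We start with the ring of atoms in which the bonds change, and to see it we write out the whole step: `[CH2:8]=[CH:7][CH:2]=[CH2:4].Fc1ccc(C[CH:9]=[O:1])cc1>>Fc1ccc(C[C@H:9]2[CH2:8][CH:7]=[CH:2][CH2:4][O:1]2)cc1`. Let us walk round it on the board: C8, C7, C2, C4, O1, C9, and back to C8. The reacting atoms form a ring of six, and the transition state in the calculation is endo. As drawn, from left to right, this step is a hetero-Diels-Alder reaction of a diene with a heterodienophile.

Now we read the drawing atom by atom. C8 and C4 are the terminal carbons of the diene `[CH2:8]=[CH:7][CH:2]=[CH2:4]`. C9 and O1 are the carbon and the oxygen of the aldehyde group in `[O:1]=[CH:9]Cc1ccc(F)cc1`, and C9 also carries a methylene group that leads to the fluorinated benzene ring. C8-C9 is a new bond, and C4-O1 is a new bond. C9-O1 drops to a single bond. C8-C7 and C2-C4 each drop to a single bond, and C7-C2 rises to a double bond. We arrive at `Fc1ccc(C[C@H]2CC=CCO2)cc1`, which has a six-membered ring containing one oxygen.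

So what do we mean when we say "the barrier" of this step? How high is it, and counted from where? If we keep the geometries and change the level, where does the number go?

We need to fix our terms before we quote anything: what follows is electronic energy at ωB97M-V/def2-TZVP on geometries from B3LYP-D3(BJ)/def2-SVP in the gas phase, with each barrier counted from the separated molecules, wherever nothing else is named. The calculation gives this saddle point a barrier of 24.4 kcal/mol at ωB97M-V/def2-TZVP//B3LYP-D3(BJ)/def2-SVP in the gas phase, in electronic energy, above the separated molecules.

Now the level of theory changes in the calculation, and with the saddle point and the minima on both sides kept as optimised at B3LYP-D3(BJ)/def2-SVP, the barrier in electronic energy above the separated molecules in the gas phase comes to 17.7 kcal/mol at B3LYP-D3(BJ)/def2-SVP, 17.0 kcal/mol at B3LYP-D3(BJ)/6-31G(d), 22.9 kcal/mol at M06-2X/6-311+G(d,p), 23.8 kcal/mol at ωB97X-D/6-311+G(d,p) and 24.4 kcal/mol at ωB97M-V/def2-TZVP. Let us take these one at a time against the level that produced the geometries. With B3LYP-D3(BJ)/def2-SVP as the reference, B3LYP-D3(BJ)/6-31G(d)//B3LYP-D3(BJ)/def2-SVP moves the barrier, counted from the separated molecules, by no more than 0.7 kcal/mol, in electronic energy in the gas phase: the two values count as about the same. We move to the next entry on the board. With B3LYP-D3(BJ)/def2-SVP as the reference, M06-2X/6-311+G(d,p)//B3LYP-D3(BJ)/def2-SVP gives a barrier, counted from the separated molecules, that is 5.2 kcal/mol higher, in electronic energy in the gas phase. One entry remains. With B3LYP-D3(BJ)/def2-SVP as the reference, ωB97X-D/6-311+G(d,p)//B3LYP-D3(BJ)/def2-SVP gives a barrier, counted from the separated molecules, that is 6.1 kcal/mol higher, in electronic energy in the gas phase.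

Where does the step lead? The step has a -20.9 kcal/mol reaction energy at ωB97M-V/def2-TZVP//B3LYP-D3(BJ)/def2-SVP in the gas phase, in electronic energy, between the minima at the two ends of the path. The calculation finds a -19.3 kcal/mol reaction energy at B3LYP-D3(BJ)/def2-SVP in the gas phase, in electronic energy, between the minima at the two ends of the path.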